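The question: how high is the barrier of the step `FC(F)(F)[C:2](=[N+:3]=[N-:9])/[CH:7]=[N:5]/C1CC1>>FC(F)(F)[c:2]1[n:3][n:9][n:5](C2CC2)[cH:7]1`, and what does that number rest on? As drawn, C2 carries the trifluoromethyl group and the diazo nitrogens N3 and N9, with N9 at the end of the chain. C7, next to C2, bears one hydrogen and is double-bonded to N5. N5 carries the cyclopropyl group. The new bond is N5-N9, and it joins the chain to itself. The product `FC(F)(F)c1cn(C2CC2)nn1` contains a five-membered ring with the trifluoromethyl group and the cyclopropyl group as its substituents.

The step drawn here, read from left to right, is a ring closure of an alpha-diazoimine to a 1,2,3-triazole.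

From these structures one would expect N5 to act as the nucleophile and N9 as the electrophile. The forecaster reasoned that the two nitrogens should be held close. It expected this closeness to keep the closure easy. The forecaster judged that the trifluoromethyl group should have two effects on the barrier that nearly cancel. The forecaster expected a clearly downhill step overall. It reasoned that the gain of an aromatic ring should outweigh the loss of the diazo group. It expected the trifluoromethyl group to temper that gain a little by stabilising the reactant.

Now the barrier itself. Unless the sentence names something else, read every energy as electronic energy at ωB97M-V/def2-TZVP on geometries from B3LYP-D3(BJ)/def2-SVP in the gas phase and every barrier as measured from the reactant at its lowest located minimum. The calculation gives a 9.1 kcal/mol barrier in electronic energy above the reactant at its lowest located minimum at ωB97M-V/def2-TZVP//B3LYP-D3(BJ)/def2-SVP in the gas phase. The blind forecast of 10.0 kcal/mol for the barrier in electronic energy above the reactant at its lowest located minimum at ωB97M-V/def2-TZVP//B3LYP-D3(BJ)/def2-SVP in the gas phase was 0.9 kcal/mol too high, which counts as a hit.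

The next matter is the starting point of the count. The path itself begins at a minimum of its own, and this start comes with a 9.1 kcal/mol barrier in electronic energy above the minimum at the reactant end of the path at ωB97M-V/def2-TZVP//B3LYP-D3(BJ)/def2-SVP in the gas phase.

Then comes the level of theory. Level after level on the same structures (the saddle point and the minima on both sides, from B3LYP-D3(BJ)/def2-SVP), the barrier in electronic energy above the reactant at its lowest located minimum in the gas phase reads 6.6 kcal/mol at B3LYP-D3(BJ)/def2-SVP, 7.9 kcal/mol at B3LYP-D3(BJ)/def2-TZVP, 10.8 kcal/mol at M06-2X/6-311+G(d,p), 8.9 kcal/mol at ωB97X-D/6-311+G(d,p) and 9.1 kcal/mol at ωB97M-V/def2-TZVP. Three shifts can be read against the level of the geometry. With B3LYP-D3(BJ)/def2-SVP as the reference, B3LYP-D3(BJ)/def2-TZVP//B3LYP-D3(BJ)/def2-SVP gives a barrier, counted from the reactant at its lowest located minimum, that is 1.3 kcal/mol higher, in electronic energy in the gas phase. In the same way, with B3LYP-D3(BJ)/def2-SVP as the reference, M06-2X/6-311+G(d,p)//B3LYP-D3(BJ)/def2-SVP gives a barrier, counted from the reactant at its lowest located minimum, that is 4.2 kcal/mol higher, in electronic energy in the gas phase. Likewise, with B3LYP-D3(BJ)/def2-SVP as the reference, ωB97X-D/6-311+G(d,p)//B3LYP-D3(BJ)/def2-SVP gives a barrier, counted from the reactant at its lowest located minimum, that is 2.3 kcal/mol higher, in electronic energy in the gas phase.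

What remains is where the step leads. The step has a -20.7 kcal/mol reaction energy in electronic energy between the minima at the two ends of the path at B3LYP-D3(BJ)/def2-SVP in the gas phase. The calculation adds a -25.1 kcal/mol reaction energy in electronic energy between the minima at the two ends of the path at ωB97M-V/def2-TZVP//B3LYP-D3(BJ)/def2-SVP in the gas phase. It also reports a -25.1 kcal/mol reaction energy in electronic energy between the reactant and the product, each at its lowest located minimum at ωB97M-V/def2-TZVP//B3LYP-D3(BJ)/def2-SVP in the gas phase. The blind forecast of -22.0 kcal/mol for the reaction energy in electronic energy between the reactant and the product, each at its lowest located minimum at ωB97M-V/def2-TZVP//B3LYP-D3(BJ)/def2-SVP in the gas phase was 3.1 kcal/mol too high.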